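Which bonds change in the following step, and what does that change cost in energy? The step as drawn is `C(CC[CH2:7][Br:5])[N:2]1CC[C@@H]2[C@H](C1)N(c1cnc(Cl)cc1)C2>>C1C[N+:2]2(C[C@H]3[C@@H](CC2)CN3c2cnc(cc2)Cl)[CH2:7]C1.[Br-:5]`. In kind, the step is a displacement of bromide by an amine of the same chain, which closes a ring.

The reactant is a fused bicycle in which a six-membered ring shares a bond with a four-membered ring. The nitrogen of the four-membered ring bears a chlorinated pyridine ring. The reacting nitrogen is the other one, N2, which bears a chain of four carbons. The terminal methylene of that chain is C7, and C7 carries Br5.

Two bonds change: N2-C7 forms and C7-Br5 breaks. C7 is the one atom that belongs to both. N2 is bonded to three carbons in the reactant and to four in the product, where it bears a formal positive charge. The new ring in the product is five-membered, and the bromine appears as a separate anion.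

What do the two changing bonds look like at the transition state, and how much bonding does each show there? The reference lengths are C7-Br5 measuring 1.95 Å at the reactant end of the path and N2-C7 measuring 1.51 Å in the path's last minimum. The saddle point itself shows N2-C7 at 1.98 Å and C7-Br5 at 2.52 Å at the saddle point. For the degree of bonding, the Wiberg bond orders were computed with GFN2-xTB. The same structure carries a bond order of 0.36 for N2-C7 in the transition structure and a bond order of 0.53 for C7-Br5.

How high is the climb to this structure, and where does the step finish? For the energies, the scale is gas-phase electronic energy, from the starting minimum, unless said otherwise. The energies and coordinates were computed with a neural network potential named OrbMol v2. The calculation yields a 26.0 kcal/mol barrier. The balance of the step is a -3.5 kcal/mol reaction energy from the first minimum to the last, the products staying together as an ion pair. The barrier comes from one starting conformer. The potential approximates ωB97M-V in def2-TZVPD.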